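`C[C:1](=O)[NH:8][C:7](N)=[O:2]`

Two carbonyl carbons flank a single nitrogen here: C1 bears a methyl group and a doubly bonded oxygen, C7 bears an amino group and the doubly bonded oxygen O2, and N8 between them bears one hydrogen. The step as drawn is `C[C:1](=O)[NH:8][C:7](N)=[O:2]>>[H]/[N:8]=[C:7](\N)[O:2][C:1](C)=O`. The bonds that change in this step: a carbon-oxygen bond forms, a carbon-nitrogen bond breaks, a carbon-nitrogen single bond becomes a double bond and a carbon-oxygen double bond becomes a single bond; the members of its class, steps that start from one molecule, drawn from two public data sets and recomputed here, share this pattern. The class takes in which changing bonds share an atom and leaves out all else in a structure; in size the members go up to 10 non-hydrogen atoms.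

Acetylurea is the reactant, a urea with an acetyl group on one of its two nitrogens. The four reacting atoms run as an open chain from C1 through N8 and C7 to O2, and the two ends of that chain have no bond between them in the reactant. Neither side of the drawing carries a formal charge. C1-O2 forms and N8-C1 breaks. N8-C7 rises to a double bond and C7-O2 drops to a single bond. At the saddle point C1, N8, C7 and O2 form a ring of four atoms. The product is an isourea with the acetyl group on O2, which now links C7 to C1, and N8 now bears its hydrogen and a double bond to C7 alone.

The two barriers are taken from the minimum at the reactant end of the path; one level serves throughout, B3LYP-D3(BJ)/def2-SVP in the gas phase, for geometries and harmonic frequencies too; in this class one molecule passes through the saddle point. Vibrations keep half a quantum each even at absolute zero: the zero-point energy; its change on the way to the saddle point goes into the barrier. In electronic energy the barrier is 44.4 kcal/mol, with zero-point energy 42.5 kcal/mol: this step's correction comes to -1.9 kcal/mol. Over 111 counted steps of the class: a median correction of -2.5 kcal/mol, -2.8 kcal/mol to -1.6 kcal/mol for four in five; this step's correction lies inside that range. On a further step of the class take 2.5 kcal/mol off the electronic barrier and keep a margin of 0.9 kcal/mol: that held in at least four of five counted steps. On this step the rule predicts 41.9 kcal/mol, the calculation finds 42.5 kcal/mol, 0.6 kcal/mol away, inside the margin.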